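Note to self on the tert-butoxycarbonyl group sitting on a ring nitrogen, as drawn: `CC1(C)Nc2c(nc(N)nc2O)N([C:3](=[O:8])[O:6][C:2](C)(C)[CH3:7])C1>>CC1(CN(c2c(c(nc(N)n2)O)N1)[C:3]([OH:8])=[O:6])C.[CH2:7]=[C:2](C)C`. C3 is the carbonyl carbon. It carries O8 by a double bond, O6 by a single bond, and a nitrogen of the ring system. O6 links C3 to C2, and C2 bears three methyl groups. One of those methyls is C7, which holds H7. The amino and hydroxyl groups stand on the fused ring, away from these atoms.

The reaction is a loss of isobutene from a tert-butyl carbamate.

What has to change, read off the drawing: O8-H7 forms, O6-C2 breaks and C7-H7 breaks. C3-O8 becomes a single bond. C3-O6 becomes a double bond. C2-C7 becomes a double bond in the alkene.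

Now the forecast, made from the structures alone. The forecaster reasoned that a tertiary centre carries positive charge well. It pictured a strongly polarised transition state that should look like a tertiary cation paired with a carbamate anion. The forecaster expected O6-C2 to stretch ahead of the proton transfer. H7 should sit roughly in the middle of its transfer but somewhat closer to C7. The forecaster argued that a methyl hydrogen on a cation-like centre would be acidic and that the carbonyl oxygen would be a good base. It also reasoned that the gas phase would give the charge separation no stabilisation and that this should keep the barrier up.

Then the calculation. Reference lengths for the two bonds that break: O6-C2 at 1.46 Å at the path's start and C7-H7 at 1.09 Å at the reactant end of the path. For the bond that forms, the product has an O8-H7 length of 0.98 Å at the product end of the path.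

The saddle point shows 1.36 Å for O8-H7 and 2.15 Å for O6-C2 and 1.27 Å for C7-H7 at the saddle point. On the alkyl carbon-oxygen bond, the guess of 2.35 Å for O6-C2 is 0.20 Å longer than the calculated value. The guess of 1.30 Å for C7-H7 is 0.03 Å longer than the calculated value.

Lengths alone leave the bonding unclear, so bond orders come next. The Wiberg bond orders stem from GFN2-xTB. The three bonds to watch show a bond order of 0.22 for O6-C2 in the transition state, a bond order of 0.52 for C7-H7 and a bond order of 0.30 for O8-H7. Around the carbonyl carbon the picture has a bond order of 1.33 for C3-O8 and a bond order of 1.47 for C3-O6. The alkene bond in the making has a bond order of 1.37 for C2-C7.

Energies last, and the conventions need writing down: gas-phase free energy (298 K, 1 atm, Grimme's treatment of low modes) is meant, counted from the minimum on the reactant side. Behind both energies and geometries stands a neural network potential named OrbMol v2. The potential was built to copy ωB97M-V with def2-TZVPD. Every electronic energy holds a correction from a small network taught on similar steps at the potential's target DFT level.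

How high is it? This step has a barrier of 36.9 kcal/mol. The blind forecast of 36.0 kcal/mol for the barrier lies 0.9 kcal/mol under the calculated value. And where do the products lie? They come with a reaction energy of 9.4 kcal/mol from start to end of the path, the products lying together as one complex. The barrier rests on a single starting conformer. The correction enters the electronic energy only, and the thermal terms are the potential's own.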